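Look at the board and ask what sits on the reacting atoms of this step: `C[N:2]([CH2:5][O:8]N)[CH2:4]C>>C[N:2]=[CH2:5].C[CH2:4][O:8]N`. The class of this step gathers steps that start from one molecule, drawn from two public data sets and recomputed at one level, in each of which, as here, a carbon-oxygen bond forms, a carbon-nitrogen bond breaks, a carbon-oxygen bond breaks and a carbon-nitrogen single bond becomes a double bond. For the class it counts which bonds change and which of them share an atom, nothing else in the molecule; no member has more than 10 non-hydrogen atoms.

What do you have in the starting molecule, `C[CH2:4][N:2](C)[CH2:5][O:8]N`? Begin at N2: it is an amine nitrogen with three carbon neighbours, namely a methyl group, C4 and C5. And C4? It is the methylene of an ethyl group, bearing two hydrogens and the methyl end of that ethyl group. C5 is a second methylene, also with two hydrogens, and it stands between N2 and O8. O8 has two neighbours, C5 and the nitrogen of a bare amino group. What you see at that end of the chain is an ether of hydroxylamine.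

Which bonds change among these four atoms? C4-N2 breaks, C5-O8 breaks, C4-O8 forms, and C5-N2 rises to a double bond. At the saddle point the reacting atoms N2, C4, O8 and C5 make up a ring of four atoms. And what comes out? Two molecules. In `[CH2:5]=[N:2]C`, an imine, N2 bears its methyl group and a double bond to C5, now a methylene end. In `C[CH2:4][O:8]N`, O8 bears the ethyl group and the amino group.

One level throughout, B3LYP-D3(BJ)/def2-SVP, geometries and harmonic frequencies included; 298.15 K, an ideal gas at 1 atm; in this class one molecule passes through the saddle point; each barrier is taken from the minimum at the reactant end of the path. A Gibbs free energy of activation adds to the electronic barrier the changes in zero-point energy, thermal enthalpy and, times minus the temperature, entropy. This step's barrier is 83.1 kcal/mol in electronic energy and 78.8 kcal/mol in free energy: a correction of -4.3 kcal/mol. The entropy term alone comes to -0.5 kcal/mol: a single molecule keeps its translation and nearly all its rotation on the way to the saddle point. Counted over 134 of the class's steps, the correction has a median of -2.9 kcal/mol; the middle four fifths reach from -4.4 kcal/mol to -1.5 kcal/mol; the step told here lies inside that range. A margin of 1.5 kcal/mol around the electronic barrier less 2.9 kcal/mol took in at least four in five of these steps: keep it for a further step. For this step the median correction gives 80.2 kcal/mol, the computed barrier 78.8 kcal/mol: a gap of 1.4 kcal/mol, inside the margin.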